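`[CH2:8]=[CH:5][O-:1].C[C:7](=O)/[CH:9]=[CH:3]/[N:10](C)C`

Let us look at what sits around the reacting atoms. On one partner, C8 is a methylene end doubly bonded to C5, and C5 carries O1, the oxygen with the negative charge. On the other partner, C3 carries a hydrogen and the dimethylamino group through N10. It is doubly bonded to C9, and C9 is joined to C7, the carbonyl carbon of an acetyl group. Here is the whole step on the board: `[CH2:8]=[CH:5][O-:1].C[C:7](=O)/[CH:9]=[CH:3]/[N:10](C)C>>C/[C:7]([O-])=[CH:9]\[C@@H:3]([CH2:8][CH:5]=[O:1])[N:10](C)C`.

As drawn, one bond forms, C8-C3, and none breaks. C3-C9 drops to a single bond, C9-C7 rises to a double bond and the bond from C7 to its oxygen drops to a single bond. On the other side of the new bond, C8-C5 drops to a single bond and C5-O1 rises to a double bond. The negative charge now stands on the oxygen of C7, and C3 has become a tetrahedral carbon. The step drawn here, read from left to right, is a Michael addition of an enolate or phenolate through carbon.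

How hard should this be? From the structures one would expect the simple aldehyde enolate to be a reactive attacker. The forecaster reasoned that the dimethylamino group donates into the ketone and makes C3 a poorer target than the same carbon in a plain enone. It also reasoned that this conjugation would be lost once C3 turns tetrahedral. Both effects should make the barrier noticeably higher than for an enolate adding to an ordinary enone. For the overall balance, the forecaster mistakenly judged that the product ketone enolate would be better stabilised than the starting aldehyde enolate, though as a rule a simple aldehyde gives a better stabilised enolate than a simple ketone does. It reasoned that a strong sigma bond in place of a pi bond would also help. So the step should end downhill, and the lost conjugation should eat into the gain of the addition.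

Before we write any energy on the board, some housekeeping: unless something else is named, an energy here is an electronic energy at ωB97M-V/def2-TZVP on geometries from B3LYP-D3(BJ)/ma-def2-SVP (with p functions on hydrogen) in a conductor-like polarizable continuum model of dimethyl sulfoxide, and a barrier is counted from the separated molecules; the geometries were optimised in that medium too. For this step the calculation finds a barrier in electronic energy above the separated molecules at ωB97M-V/def2-TZVP//B3LYP-D3(BJ)/ma-def2-SVP (with p functions on hydrogen) in a conductor-like polarizable continuum model of dimethyl sulfoxide that comes to 13.9 kcal/mol. On that height, the blind forecast of 14.0 kcal/mol for the barrier in electronic energy above the separated molecules at ωB97M-V/def2-TZVP//B3LYP-D3(BJ)/ma-def2-SVP (with p functions on hydrogen) in a conductor-like polarizable continuum model of dimethyl sulfoxide came out 0.1 kcal/mol too high, which counts as a hit.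

Now, where do we start counting? The two partners can also meet in a complex at the reactant end of the path, and that gives us a second place to stand. Counted from there, the saddle point carries a barrier in electronic energy above the complex of the two partners at ωB97M-V/def2-TZVP//B3LYP-D3(BJ)/ma-def2-SVP (with p functions on hydrogen) in a conductor-like polarizable continuum model of dimethyl sulfoxide that comes to 19.2 kcal/mol. Both numbers belong to one and the same saddle point, and the difference lies in the zero. For the distance between our two zeros, counted from the complex of the two partners the barrier in electronic energy at B3LYP-D3(BJ)/ma-def2-SVP (with p functions on hydrogen) in a conductor-like polarizable continuum model of dimethyl sulfoxide is 3.7 kcal/mol higher than counted from the separated molecules. Keep basis-set superposition in mind: with a double-zeta basis, partners that sit close use each other's basis functions, so the complex and the saddle point both come out a few kcal/mol too low relative to the separated molecules.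

Next we hold the structures still and change the functional. With the saddle point and the minima on both sides kept as optimised at B3LYP-D3(BJ)/ma-def2-SVP (with p functions on hydrogen), the barrier in electronic energy above the separated molecules in a conductor-like polarizable continuum model of dimethyl sulfoxide comes to 12.2 kcal/mol at B3LYP-D3(BJ)/ma-def2-SVP (with p functions on hydrogen), 11.2 kcal/mol at PBE0-D3(BJ)/def2-TZVP, 14.6 kcal/mol at ωB97X-D/def2-TZVP and 13.9 kcal/mol at ωB97M-V/def2-TZVP.

Last comes the surrounding medium. Going from the gas phase to a conductor-like polarizable continuum model of dimethyl sulfoxide at B3LYP-D3(BJ)/ma-def2-SVP (with p functions on hydrogen), both on the geometries optimised in a conductor-like polarizable continuum model of dimethyl sulfoxide, in electronic energy, raises the barrier, counted from the separated molecules, by 18.8 kcal/mol. Swapping the continuum, going from the gas phase to a conductor-like polarizable continuum model of dichloromethane at B3LYP-D3(BJ)/ma-def2-SVP (with p functions on hydrogen), both on the geometries optimised in a conductor-like polarizable continuum model of dimethyl sulfoxide, in electronic energy, raises the barrier, counted from the separated molecules, by 17.0 kcal/mol. And once more, going from the gas phase to a conductor-like polarizable continuum model of water at B3LYP-D3(BJ)/ma-def2-SVP (with p functions on hydrogen), both on the geometries optimised in a conductor-like polarizable continuum model of dimethyl sulfoxide, in electronic energy, raises the barrier, counted from the separated molecules, by 19.0 kcal/mol.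

Where does the step lead? We write down a reaction energy of 6.8 kcal/mol in electronic energy between the minima at the two ends of the path at ωB97M-V/def2-TZVP//B3LYP-D3(BJ)/ma-def2-SVP (with p functions on hydrogen) in a conductor-like polarizable continuum model of dimethyl sulfoxide. We add a reaction energy of 9.3 kcal/mol in electronic energy between the minima at the two ends of the path at B3LYP-D3(BJ)/ma-def2-SVP (with p functions on hydrogen) in a conductor-like polarizable continuum model of dimethyl sulfoxide. The step also has a reaction energy of -2.5 kcal/mol in electronic energy between the separate, relaxed molecules of the two sides at ωB97M-V/def2-TZVP//B3LYP-D3(BJ)/ma-def2-SVP (with p functions on hydrogen) in a conductor-like polarizable continuum model of dimethyl sulfoxide. The blind forecast of -4.0 kcal/mol for the reaction energy in electronic energy between the separate, relaxed molecules of the two sides at ωB97M-V/def2-TZVP//B3LYP-D3(BJ)/ma-def2-SVP (with p functions on hydrogen) in a conductor-like polarizable continuum model of dimethyl sulfoxide came out 1.5 kcal/mol too low, which counts as a hit.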